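Methyl member: `C[N+:9](=[CH2:5])[N-:7]C(=O)c1ccccc1.C[C:1]#[CH:6]>>C[N:9]1[CH2:5][C:1](C)=[CH:6][N:7]1C(=O)c1ccccc1`. Methylthio member: `C[N+:9](=[CH2:5])[N-:7]C(=O)c1ccccc1.CS[C:1]#[CH:6]>>CS[C:1]1=[CH:6][N:7](C(=O)c2ccccc2)[N:9](C)[CH2:5]1`. As drawn, from left to right, either reaction is a 1,3-dipolar cycloaddition of an azomethine imine to an alkyne.

Fixed in both: the azomethine imine `C[N+:9](=[CH2:5])[N-:7]C(=O)c1ccccc1`. Its reacting chain runs C5, N9, N7. C5 is a methylene end, double-bonded to N9. N9 carries the formal positive charge and a methyl group. N7, bonded to N9, carries the formal negative charge and a benzoyl group. The partner in each case is a terminal alkyne: `C[C:1]#[CH:6]` in the methyl member, `CS[C:1]#[CH:6]` in the methylthio member. C1 and C6 are the two alkyne carbons, and C6 carries the terminal hydrogen.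

The bond changes are common to both members. C5-C1 forms and N7-C6 forms, and no bond breaks. C5-N9 drops to a single bond. C1-C6, drawn triple in the alkyne, is drawn double in the product.

The one group that changes sits on C1: a methyl group in the methyl member, a methylthio group attached through its sulfur in the methylthio member. It stands directly on an atom that gains a bond, and it stays on C1 in the product.

Each product is a five-membered ring with two bonded nitrogens and one carbon-carbon double bond: `C[C:1]1=[CH:6][N:7](C(=O)c2ccccc2)[N:9](C)[CH2:5]1` from the methyl member, `CS[C:1]1=[CH:6][N:7](C(=O)c2ccccc2)[N:9](C)[CH2:5]1` from the methylthio member. Going round the ring: N9, C5, C1, C6, N7, then back to N9. The benzoyl group stays on N7, the methyl group on N9.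

The zero of both barriers is the separated molecules; both levels use one set of geometries, optimised at B3LYP-D3(BJ)/def2-SVP; no lower barrier is named where the two lie within 1.0 kcal/mol; the kind of energy and the medium stay the same throughout: electronic energy, in the gas phase. The barriers at B3LYP-D3(BJ)/def2-SVP are 10.0 kcal/mol for the methyl member and 4.9 kcal/mol for the methylthio member; the gap is 5.1 kcal/mol, and the lower barrier is the methylthio member's. At ωB97M-V/def2-TZVP one finds a barrier of 14.6 kcal/mol for the methyl member and of 9.3 kcal/mol for the methylthio member; the gap is 5.3 kcal/mol, and the lower barrier is the methylthio member's. Set against B3LYP-D3(BJ)/def2-SVP, ωB97M-V/def2-TZVP moves the methyl member's barrier by +4.6 kcal/mol and the methylthio member's by +4.4 kcal/mol; the gap between the two, counted as the methylthio member's barrier less the methyl member's, changes from -5.1 kcal/mol to -5.3 kcal/mol, by 0.2 kcal/mol. Among 150 counted pairs that 171 reactions of the class form, by size, the median move is 5.2 kcal/mol for a barrier and 0.3 kcal/mol for a gap, and eight gaps of ten move by 0.8 kcal/mol or less; of the 104 pairs with a called gap at B3LYP-D3(BJ)/def2-SVP the order is the same at ωB97M-V/def2-TZVP for 97, the other way round for none and too close to call for 7; this pair is one of those counted. Should a further pair of this class come up, the gap at B3LYP-D3(BJ)/def2-SVP carries over to ωB97M-V/def2-TZVP as it is, within 0.8 kcal/mol in eight cases of ten; against a gap's 0.3 kcal/mol, a barrier's own median move is 5.2 kcal/mol: twice as much or more; none of these numbers says how accurate either level is. With 0.2 kcal/mol, the move of this pair's gap lies within the allowance of 0.8 kcal/mol; the pair's order holds: the methylthio member has the lower barrier at B3LYP-D3(BJ)/def2-SVP and at ωB97M-V/def2-TZVP.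

How often such an estimate holds was counted on some computed cases of the class; for further cases it may hold less often.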